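`CC(=O)/[CH:7]=[CH:1]/[CH:2]=[CH2:8].FC(F)[CH:9]=[O:3]>>CC(=O)[C@H:7]1[CH:1]=[CH:2][CH2:8][C@H:9](C(F)F)[O:3]1`

`CC(=O)/[CH:7]=[CH:1]/[CH:2]=[CH2:8].c1coc([CH:9]=[O:3])n1>>CC(=O)[C@H:7]1[CH:1]=[CH:2][CH2:8][C@H:9](c2ncco2)[O:3]1`

The two reactions shown share their class: either one, taken from left to right as drawn, is a hetero-Diels-Alder reaction of a diene with a heterodienophile.

The single change between the two structures is the group on C9: a difluoromethyl group in the difluoromethyl member, and in the oxazol-2-yl member an oxazol-2-yl group, bonded through the ring carbon that lies between its oxygen and nitrogen. On the left-hand side of each member stand two molecules. One is the same open-chain ketone in both, with an acetyl group on C7 and the chain C7, C1, C2, C8 ending in a methylene carbon, C8; the other is an aldehyde, whose carbonyl carbon is C9 and whose oxygen is O3. On the right-hand side stands one molecule, with a six-membered ring of C7, C1, C2, C8, C9 and O3. In both members the right-hand side has two bonds that the left-hand side lacks, C8-C9 and C7-O3, and these close the ring. The double bonds C1-C7, C8-C2 and C9-O3 are gone: each drops to a single bond, and C2-C1 rises to a double bond. The changed group sits directly on C9, an atom whose bonds change, on each side: on the aldehyde carbon at the left, on the ring carbon between C8 and O3 at the right.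

Two reaction energies within 1.0 kcal/mol of each other are too close to call; otherwise the more negative one is named as the lower; structures are not part of the comparison: reactants and products are those optimised at B3LYP-D3(BJ)/def2-SVP for both levels; gas phase and electronic energy are common to the four reaction energies; right-hand side less left-hand side, taken between the separate, relaxed molecules of the two sides: that is either member's reaction energy.

At B3LYP/def2-SVP the reaction energy of the difluoromethyl member is -23.6 kcal/mol and that of the oxazol-2-yl member -14.5 kcal/mol; the difluoromethyl member's reaction energy is the lower of the two, by 9.1 kcal/mol.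

The difluoromethyl member's reaction energy at B3LYP-D3(BJ)/def2-SVP amounts to -31.0 kcal/mol, the oxazol-2-yl member's to -22.6 kcal/mol; the two differ by 8.4 kcal/mol, with the difluoromethyl member the lower.

The oxazol-2-yl member's reaction energy less the difluoromethyl member's equals the energy of an exchange on paper, in which the oxazol-2-yl member's reaction runs forwards and the difluoromethyl member's backwards.

As the level changes, the difluoromethyl member's reaction energy shifts by -7.4 kcal/mol, the oxazol-2-yl member's by -8.1 kcal/mol; the difference was +9.1 kcal/mol and becomes +8.4 kcal/mol: a change of 0.7 kcal/mol.

In this class, where 1,499 pairs of 1,358 reactions are counted, the median shift of a reaction energy is 6.8 kcal/mol in size, the median change of a difference 0.4 kcal/mol; eight in ten differences change by 1.3 kcal/mol or less; ranking is possible at B3LYP/def2-SVP for 1,148 pairs: at B3LYP-D3(BJ)/def2-SVP the ranking comes out the same in 1,013, opposite in 6, too close to call in 129; the pairs counted for the class include this pair.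

Looking ahead to the next pair of this class, take the difference as it stands at B3LYP/def2-SVP and use that value at B3LYP-D3(BJ)/def2-SVP: eight pairs out of ten stay within 1.3 kcal/mol; of the 1,148 ranked pairs the ranking survives in 1,013; a difference changes by 0.4 kcal/mol in the median, a reaction energy on its own shifts by 6.8 kcal/mol: at least twice as much; the accuracy of either level is not what these counts test.

This pair: a change of 0.7 kcal/mol in the difference, within the 1.3 kcal/mol that covers eight pairs in ten; the ranking is the same both times: the difluoromethyl member lies lower at B3LYP/def2-SVP and at B3LYP-D3(BJ)/def2-SVP.

How often such an estimate holds was counted on some computed cases of the class; for further cases it may hold less often.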